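Which bonds change when this substituted pyrazole closes into a bicyclic isomer, and how high is the barrier of that step?

In `CC(C)[c:3]1[cH:1][c:6](N)[n:9][nH:5]1>>CC(C)[C:3]12[N:9]([C:6](N)=[CH:1]1)[NH:5]2`, an isopropyl group sits on C3 and an amino group on C6, and C1, the ring carbon between them, carries a hydrogen. This step is classed by the bonds that change in it: a carbon-nitrogen bond forms, an aromatic carbon-carbon bond becomes a double bond, an aromatic carbon-carbon bond becomes a single bond, two aromatic carbon-nitrogen bonds become single bonds and an aromatic nitrogen-nitrogen bond becomes a single bond; the other members are steps that start from one molecule, taken from two public data sets and computed anew, that share this pattern. Membership goes by the changing bonds and by which of them share an atom, not by what else the molecule bears; the largest member has 10 non-hydrogen atoms.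

The reactant is a five-membered aromatic ring, read round as C3, C1, C6, N9 and N5. N5 carries a hydrogen, and N9, the neighbour of C6, carries none and has only its two ring bonds. C3 and N9 are both bonded to N5 and not to each other. The one new bond, C3-N9, forms across this ring. C3-C1, N5-C3 and C6-N9 each drop to a single bond, and C6-C1 rises to a double bond.

The product has two new rings that share C3-N9: a three-membered ring of C3, N5 and N9, and a four-membered ring of C3, C1, C6 and N9. C3 now bears four single bonds, to the isopropyl group, C1, N5 and N9. N9 bears three ring bonds, to C3, C6 and N5. The double bond joins C1, with its hydrogen, to C6, with its amino group.

The two barriers told here count from the minimum at the reactant end of the path; in this class one molecule passes through the saddle point; all at B3LYP-D3(BJ)/def2-SVP, geometries and harmonic frequencies too, as an ideal gas at 298.15 K and 1 atm. To reach a free energy of activation the electronic barrier is corrected for zero-point energy, for thermal enthalpy and, through minus the temperature times its change, for entropy. This step's barrier: 98.5 kcal/mol in electronic energy, 96.6 kcal/mol in free energy; the correction is -1.9 kcal/mol. The class is counted over 54 steps: their median correction is -2.9 kcal/mol, and four in five of them fall between -3.5 kcal/mol and -1.8 kcal/mol; the step told here lies inside that range. With only the electronic barrier of a further step in hand: take off 2.9 kcal/mol, keep 1.1 kcal/mol as margin; at least four of five counted steps lay inside. Here: 98.5 kcal/mol less 2.9 kcal/mol leaves 95.6 kcal/mol, against 96.6 kcal/mol computed: 1.0 kcal/mol apart, inside the margin.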